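`CC(=O)[C:3]#[N+:8][O-:6].CC[C:1](C)=[CH2:5]`

The forecaster thought at once of a cycloaddition in which a linear three-atom unit would add across a double bond. The drawn structures show what must happen: C3-C1 forms, O6-C5 forms, and the product holds a ring of five atoms with a quaternary carbon at C1. For the names, partner A is `CC(=O)[C:3]#[N+:8][O-:6]`, which bears C3, O6 and N8, and partner B is `[CH2:5]=[C:1](C)CC`, which bears C1 and C5.

How high would the barrier be? The forecaster reasoned that C3 would have to meet the alkene carbon that carries both a methyl and an ethyl group. It reasoned that this meeting should make the climb dearer than in the other orientation. The forecaster argued that the acetyl group on C3 should make the accepting orbital of its partner easier to reach, so that the barrier should stay of middling size.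

How long would the two new contacts be at the saddle point? The forecaster expected the bond from O6 to the methylene end C5 to be the shorter of the two. It expected the bond from C3 to the fully substituted C1 to stay the longer one.

Where on the path would the saddle point sit? The forecaster reasoned that the reaction should release much energy, and that both contacts should still be long with the three-atom unit only partly bent. It concluded that the transition state would be central.

Now to the geometry. The reacting atoms form a ring of five atoms at the transition state. The optimised saddle point has a C3-C1 distance of 2.24 Å at the transition state, against a C3-C1 distance of 1.52 Å at the product end of the path. The blind forecast of 2.30 Å for C3-C1 at the transition state was 0.06 Å too long, which counts as a hit.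

What of the other contact? There the calculation finds an O6-C5 distance of 2.40 Å, and in the closed ring an O6-C5 distance of 1.45 Å at the product end of the path. On this oxygen-carbon distance, the blind forecast of 2.22 Å for O6-C5 at the transition state was 0.18 Å too short. The guess that O6-C5 would be the shorter contact does not hold: at the saddle point it is longer than C3-C1.

What do the frontier orbitals of the two partners look like? Between them, the gap from the HOMO of partner A to the LUMO of partner B at B3LYP-D3(BJ)/def2-SVP, 8.1 eV, is larger than the gap from the HOMO of partner B to the LUMO of partner A at B3LYP-D3(BJ)/def2-SVP, 4.4 eV.

The energy comes next, and it needs a convention: what follows is electronic energy at PBE0-D3(BJ)/def2-TZVP on geometries from B3LYP-D3(BJ)/def2-SVP in the gas phase wherever nothing else is named, with each barrier counted from the complex of the two partners. The whole step has a -43.9 kcal/mol reaction energy in electronic energy between the minima at the two ends of the path at PBE0-D3(BJ)/def2-TZVP//B3LYP-D3(BJ)/def2-SVP in the gas phase. The climb to the saddle point is a barrier in electronic energy above the complex of the two partners at PBE0-D3(BJ)/def2-TZVP//B3LYP-D3(BJ)/def2-SVP in the gas phase that comes to 16.2 kcal/mol. The blind forecast of 16.0 kcal/mol for the barrier in electronic energy above the complex of the two partners at PBE0-D3(BJ)/def2-TZVP//B3LYP-D3(BJ)/def2-SVP in the gas phase was 0.2 kcal/mol too low, which counts as a hit.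

How far have the bonds come at the top? One definition is needed: by bond order is meant the Wiberg bond order in the IAO basis, by charge the IAO charge, at B3LYP-D3(BJ)/def2-SVP. By that count C3-C1 has made 29% of its change in bond order at the transition state, and O6-C5 has made 22% of its change in bond order. The bonds already present in the partners are found as C3-N8 with a bond order of 2.01, C1-C5 with a bond order of 1.63 and N8-O6 with a bond order of 1.47. Along the path the bonds change in one stage, with a synchronicity of 0.86 at the transition state. On average the two forming bonds stand at 25% of their change in bond order at the transition state. As to the place of the saddle point on the path, the blind forecast that the transition state would be central does not hold: the saddle point is early.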